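Here is your reaction on the board: `C[c:1]1[n:9][n:5][c:7](-c2ccc(C(=O)Nc3nc(N)c(/C=N/O)c(OCC4CCCCC4)n3)cc2)[n:8][n:10]1.C1C[C@@H]2C[C@H]1[CH:11]=[CH:4]2>>C[C@@:1]12[N:9]=[N:5][C@@:7](c3ccc(C(=O)Nc4nc(N)c(/C=N/O)c(OCC5CCCCC5)n4)cc3)([N:8]=[N:10]1)[C@@H:11]1[C@H]3CC[C@H](C3)[C@H:4]21`.

Two bonds have to be made, C7-C11 and C1-C4. None has to break outright, but bonds do change. C11-C4 becomes single. In the ring of the left-hand molecule, N5-C7, C7-N8, C1-N9 and C1-N10 each drop to a single bond, while N9-N5 and N8-N10 each rise to a double bond. We will call the left-hand molecule the substrate and the alkene the norbornene.

Read left to right, the step is a cycloaddition of an alkene to a tetrazine, as far as the bicycle that still holds nitrogen.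

What sits on the reacting atoms? C1 carries a methyl group, C7 a benzene ring with an amide on it, and C11 and C4 one hydrogen each. The two ends of the ring are therefore different. So you have three questions. How far has each new bond come at the transition state? Which partner gives electrons? How high does the barrier lie? Both energies and geometries are those of OrbMol v2, a neural network potential. The potential approximates ωB97M-V/def2-TZVPD. Geometries and energies both carry a correction from a small network trained on related steps at the potential's target DFT level.

Take the distances. C7-C11 in the transition structure, 2.20 Å, is longer than C1-C4, 2.14 Å. In the product you find C7-C11 of length 1.56 Å in the path's last minimum and C1-C4 at 1.55 Å at the product end of the path.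

Now the bonding itself. Charges and Wiberg bond orders are those of GFN2-xTB. Here you read C7-C11 with a bond order of 0.26 at the saddle point and C1-C4 with a bond order of 0.30. What about the alkene bond? The saddle point has C11-C4 with a bond order of 1.52. Look next at the nitrogen pairs, with N9-N5 with a bond order of 1.51 and N8-N10 with a bond order of 1.56. Around C7 you see N5-C7 with a bond order of 1.26 and C7-N8 with a bond order of 1.22, and around C1 you see C1-N9 with a bond order of 1.25 and C1-N10 with a bond order of 1.22.

Who gives electrons? The norbornene has given up electron density at the transition state. On the other side, the substrate has taken up electron density at the transition state.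

How high is the barrier, then? The zero is the isolated molecules, in gas-phase electronic energy. For this step the computation returns an 8.1 kcal/mol barrier. And where does the bicycle stand? The computed figure is a -29.1 kcal/mol reaction energy between the isolated, relaxed molecules of both sides. One initial conformer underlies the barrier.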